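`Br/[CH:9]=[CH:8]/[CH:1]=[CH2:5].COC(=O)[C:3](F)=[CH2:6]`

Let us begin with the bonds. Two new bonds have to be made, C5-C6 and C9-C3. You can read both off the labelled equation, `Br/[CH:9]=[CH:8]/[CH:1]=[CH2:5].COC(=O)[C:3](F)=[CH2:6]>>COC(=O)[C@:3]1(F)[C@H:9](Br)[CH:8]=[CH:1][CH2:5][CH2:6]1`. The diene `Br/[CH:9]=[CH:8]/[CH:1]=[CH2:5]` offers its two ends, the methylene carbon C5 and the bromine-bearing carbon C9. The alkene `COC(=O)[C:3](F)=[CH2:6]` offers its methylene carbon C6 and the carbon C3, which carries the fluorine and the ester group. What happens to the double bonds you started with? C5-C1 drops to a single bond, C8-C9 drops to a single bond, and C6-C3 drops to a single bond. In the middle of the diene, C1-C8 rises to a double bond. The product `COC(=O)[C@@]1(F)CCC=C[C@H]1Br` is a cyclohexene in which the fluorine and the bromine stand on neighbouring ring carbons.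

What does the saddle point look like? The reacting atoms form a ring of six atoms there, the diene is s-cis, and the approach is endo.

Now you want an energy, and an energy needs a convention. For everything that comes next, the level is B3LYP-D3(BJ)/def2-SVP in the gas phase and the energies are given in electronic energy, unless something else is named; a barrier is counted from the separated molecules. How high is the climb at the geometry's own level? The optimised structures yield a barrier in electronic energy above the separated molecules at B3LYP-D3(BJ)/def2-SVP in the gas phase that comes to 10.3 kcal/mol. And what is released on the way to the product? The calculation finds a -48.6 kcal/mol reaction energy in electronic energy between the separate, relaxed molecules of the two sides at B3LYP-D3(BJ)/def2-SVP in the gas phase.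

Here is the question of the hour: how far does the number differ when the same geometries, the saddle point's and those of the minima, are given to another level as single points? Take the other basis sets with the name of the method kept. For one of them, going from B3LYP-D3(BJ)/def2-SVP to B3LYP-D3(BJ)/6-31G(d)//B3LYP-D3(BJ)/def2-SVP, in electronic energy in the gas phase, moves the barrier, counted from the separated molecules, by 0.0 kcal/mol, which counts as about the same. The reaction energy there comes out as a -48.5 kcal/mol reaction energy in electronic energy between the separate, relaxed molecules of the two sides at B3LYP-D3(BJ)/6-31G(d)//B3LYP-D3(BJ)/def2-SVP in the gas phase. For the triple-zeta set, going from B3LYP-D3(BJ)/def2-SVP to B3LYP-D3(BJ)/def2-TZVP//B3LYP-D3(BJ)/def2-SVP, in electronic energy in the gas phase, raises the barrier, counted from the separated molecules, by 4.6 kcal/mol. Beside it stands a -40.9 kcal/mol reaction energy in electronic energy between the separate, relaxed molecules of the two sides at B3LYP-D3(BJ)/def2-TZVP//B3LYP-D3(BJ)/def2-SVP in the gas phase.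

Next, keep that basis set and change the other part of the name. What do you get? In one case, going from B3LYP-D3(BJ)/def2-SVP to M06-2X/def2-TZVP//B3LYP-D3(BJ)/def2-SVP, in electronic energy in the gas phase, raises the barrier, counted from the separated molecules, by 7.1 kcal/mol. Its companion is a -47.2 kcal/mol reaction energy in electronic energy between the separate, relaxed molecules of the two sides at M06-2X/def2-TZVP//B3LYP-D3(BJ)/def2-SVP in the gas phase. In the remaining case, going from B3LYP-D3(BJ)/def2-SVP to ωB97M-V/def2-TZVP//B3LYP-D3(BJ)/def2-SVP, in electronic energy in the gas phase, raises the barrier, counted from the separated molecules, by 8.2 kcal/mol. This level also supplies a -49.7 kcal/mol reaction energy in electronic energy between the separate, relaxed molecules of the two sides at ωB97M-V/def2-TZVP//B3LYP-D3(BJ)/def2-SVP in the gas phase.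

Do you want all five barriers side by side for your notes? Write this down: on the geometries optimised at B3LYP-D3(BJ)/def2-SVP, the saddle point's and those of the minima on both sides, the barrier in electronic energy above the separated molecules in the gas phase comes to 10.3 kcal/mol at B3LYP-D3(BJ)/def2-SVP, 10.3 kcal/mol at B3LYP-D3(BJ)/6-31G(d), 14.9 kcal/mol at B3LYP-D3(BJ)/def2-TZVP, 17.4 kcal/mol at M06-2X/def2-TZVP and 18.5 kcal/mol at ωB97M-V/def2-TZVP.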